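What could the forecaster see? Structures, the bonds that change, the level, the medium and the question asked. What could it not see? Any number of the calculation. I start with those structures too. `c1c(cc(/C=C/c2nc3c(cc2)cccc3)cc1)/C=C/C(=O)c1[c:5](O)[cH:3][cH:4]c(-c2nn[nH]n2)c1.[CH3:1]>>n1c(ccc2ccccc12)/C=C/c1cccc(c1)/C=C/C(C1=CC(=[CH:4][C@H:3]([C:5]1O)[CH3:1])c1nn[nH]n1)=O`

In kind, the step is an addition of a small carbon radical to a ring carbon of a six-membered aromatic ring.

I read the labels. C1 is the methyl carbon. C3 is a ring carbon bearing hydrogen. Its ring neighbours are C4 and C5, and C5 bears the hydroxyl group. One bond forms, C3-C1. In the product, C3 carries the methyl group and the ring has lost its aromatic form.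

Now I retrace the forecaster's reasoning. The forecaster judged that the step would release energy yet would cost the ring its aromatic character. It thought C5 would take a large share of the developing spin. It expected oxygen lone-pair donation to offer some stabilisation. It reasoned that the acyl and tetrazolyl groups would act through their polar influence alone. It argued that a weakly nucleophilic methyl radical would gain from an electron-poor ring. Zero-point changes should add to the electronic barrier. The main penalty should come from the entropy lost when two separate species combine at one atmosphere. Low-frequency modes of the transition state should offset part of that penalty. The forecaster reasoned that the transition state would be early. It expected C3-C1 to stand longer there than a normal single bond.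

Now I turn to the energies. Barriers start from the isolated molecules, as gas-phase free energy (1 atm, 298 K, low modes after Grimme). The origin of both geometries and energies is the neural network potential OrbMol v2.

I weigh the two sides first and get a reaction energy of -4.5 kcal/mol, between the separate, relaxed molecules of both sides. Next I ask how high the climb is. For the transition state I find a barrier of 20.0 kcal/mol. The blind forecast of 17.0 kcal/mol for the barrier lies 3.0 kcal/mol under the calculated value. The barrier is that of a single starting conformer.

Then the ring. I take the bond on the hydroxyl side of the attacked carbon and note a C3-C5 length of 1.40 Å at the path's start, C3-C5 measuring 1.42 Å at the transition state and C3-C5 measuring 1.50 Å at the product end of the path. On the opposite side I note C4-C3 measuring 1.37 Å at the path's reactant end, C4-C3 measuring 1.40 Å at the transition state and C4-C3 measuring 1.49 Å at the product end.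

Now the new bond. I write down C3-C1 measuring 1.54 Å at the end of the path. Beside it I set C3-C1 measuring 2.21 Å in the transition state. The forecast of 2.29 Å for C3-C1 is 0.08 Å longer than the calculated value. The potential imitates ωB97M-V/def2-TZVPD. The energy of the separated reactants was raised by four tenths of a kcal/mol, a shift fitted to DFT on like steps.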